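The bonds you have to settle in `Clc1ccc([S@:6]([CH2:1][CH:8]=[CH2:7])=[O:2])cc1>>Clc1ccc([S:6][O:2][CH2:7][CH:8]=[CH2:1])cc1` are C7-O2, which has to be made, and C1-S6, which has to be broken. As drawn, from left to right, this step is a [2,3]-sigmatropic rearrangement of an allylic sulfoxide or selenoxide (the Mislow-Evans type).

What is the reactant? It is a sulfoxide. Sulfur S6 carries three groups as drawn: the oxygen O2 by a double bond, an allyl chain through its methylene carbon C1, and a benzene ring with a chlorine para to the sulfur. The drawing also gives S6 a defined configuration. What does the chain look like? It runs from C1 to the methine carbon C8 and on to the terminal methylene carbon C7, with its double bond between C8 and C7. C1 and C7 each carry two hydrogens, C8 carries one, and the chain bears no other substituent.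

Now take the changes one by one. Which end of the chain does O2 reach? It reaches C7, the end that has no bond to S6 in the reactant. C7-O2 forms and C1-S6 breaks. Along the chain, C8-C1 rises to a double bond and C7-C8 drops to a single bond. S6-O2 drops to a single bond. Which atoms take part? At the saddle point the reacting atoms S6, O2, C7, C8 and C1 form a ring of five atoms.

And the product? It is a sulfenate ester, `[CH2:1]=[CH:8][CH2:7][O:2][S:6]c1ccc(Cl)cc1`, whose new link is the C7-O2 bond. S6 now bears the chlorinated ring and O2 by single bonds, and C1 is a terminal methylene carbon.

Gas phase, electronic energies, barriers from the reactant at its lowest located minimum; the geometries come from B3LYP-D3(BJ)/def2-SVP. At M06-2X/def2-TZVP this step's barrier is 22.9 kcal/mol, at ωB97M-V/def2-TZVP 23.8 kcal/mol: a move by +0.9 kcal/mol. Over 99 steps of the class, computed alike, that change has a median of +0.4 kcal/mol; its middle eight tenths run from -0.2 kcal/mol to +1.0 kcal/mol: this step lies inside that span. A small median move, +0.4 kcal/mol: what counts on a next step of this class computed alike is the allowance, 0.6 kcal/mol around the barrier at M06-2X/def2-TZVP with the median added: it held in eight of ten or more of these steps. For this step the sum is 23.3 kcal/mol and the barrier at ωB97M-V/def2-TZVP 23.8 kcal/mol: 0.5 kcal/mol apart, within the allowance; taken as it is, the barrier at M06-2X/def2-TZVP misses that at ωB97M-V/def2-TZVP by 0.9 kcal/mol; this step is one of the 99 steps counted.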